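Start with what sits on the reacting atoms in `C[CH2:4][OH:6].C/[CH:1]=[N:5]/c1ccc(C(F)(F)F)cc1>>C[CH:4]=[O:6].C[CH2:1][NH:5]c1ccc(C(F)(F)F)cc1`. C4 carries a methyl group, O6 and H4, and O6 carries H6. C1 carries a methyl group and is double-bonded to N5, and N5 carries an aryl ring with a trifluoromethyl group para to it.

The step drawn here, read from left to right, is an uncatalysed transfer of two hydrogens from an alcohol to an imine.

What has to change? The H4-C4 bond breaks and the H4-C1 bond forms. The O6-H6 bond breaks and the H6-N5 bond forms. C4-O6 gains double-bond character, and C1-N5 drops to a single bond.

How high would you guess the climb to be? The forecaster reasoned that both hydrogens would have to move in one concerted motion with no catalyst to help. The forecaster judged that the hydride would leave a weakly activated carbon and arrive at a moderately electrophilic one. It reasoned that the trifluoromethyl group would make the imine carbon readier to accept the hydride and the nitrogen a poorer proton acceptor, and that the two effects would largely cancel. The forecaster reasoned that saturating the imine would release more energy than dehydrogenating the alcohol would cost. It expected the products to lie below the start.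

So what does the calculation find? Here the level is ωB97M-V/def2-TZVP//B3LYP-D3(BJ)/def2-SVP in the gas phase, energies are told in electronic energy and a barrier is measured from the complex of the two partners, save where something else is named. Your reference value is a barrier of 35.2 kcal/mol at ωB97M-V/def2-TZVP//B3LYP-D3(BJ)/def2-SVP in the gas phase, in electronic energy, above the complex of the two partners. The blind forecast of 38.0 kcal/mol for the barrier in electronic energy above the complex of the two partners at ωB97M-V/def2-TZVP//B3LYP-D3(BJ)/def2-SVP in the gas phase turned out 2.8 kcal/mol too high.

Now keep the same saddle point and walk through the kinds of energy. Begin with zero-point energy, and you have a barrier of 31.8 kcal/mol at ωB97M-V/def2-TZVP//B3LYP-D3(BJ)/def2-SVP in the gas phase, in electronic energy with zero-point energy, above the complex of the two partners. Enthalpy comes next, with a barrier of 30.7 kcal/mol at ωB97M-V/def2-TZVP//B3LYP-D3(BJ)/def2-SVP in the gas phase, in enthalpy, above the complex of the two partners. Free energy brings you to a barrier of 34.7 kcal/mol at ωB97M-V/def2-TZVP//B3LYP-D3(BJ)/def2-SVP in the gas phase, in free energy (harmonic, 1 atm), above the complex of the two partners.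

What about the soft vibrations? The treatment of low modes after Grimme gives each vibration an entropy between that of a harmonic oscillator and that of a free rotor, closer to the rotor the softer the vibration, while zero-point energy and enthalpy stay harmonic. That treatment yields a barrier of 33.6 kcal/mol at ωB97M-V/def2-TZVP//B3LYP-D3(BJ)/def2-SVP in the gas phase, in free energy (low modes after Grimme, 1 atm), above the complex of the two partners. Switch the standard state and you have a barrier of 34.7 kcal/mol at ωB97M-V/def2-TZVP//B3LYP-D3(BJ)/def2-SVP in the gas phase, in free energy (harmonic, 1 M), above the complex of the two partners. With the low modes treated after Grimme, that switch leaves you a barrier of 33.6 kcal/mol at ωB97M-V/def2-TZVP//B3LYP-D3(BJ)/def2-SVP in the gas phase, in free energy (low modes after Grimme, 1 M), above the complex of the two partners.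

And if you hold the structures and change the method? Keeping the structures of the saddle point and of the minima on both sides as B3LYP-D3(BJ)/def2-SVP gave them, the barrier in electronic energy above the complex of the two partners in the gas phase is 29.2 kcal/mol at B3LYP-D3(BJ)/def2-SVP, 31.0 kcal/mol at B3LYP-D3(BJ)/def2-TZVP, 34.9 kcal/mol at M06-2X/6-31G(d) and 35.2 kcal/mol at ωB97M-V/def2-TZVP. Take the level that made the geometries as your reference: from B3LYP-D3(BJ)/def2-SVP to B3LYP-D3(BJ)/def2-TZVP//B3LYP-D3(BJ)/def2-SVP the barrier, counted from the complex of the two partners, rises by 1.8 kcal/mol; both barriers are in electronic energy in the gas phase. Against that reference again, from B3LYP-D3(BJ)/def2-SVP to M06-2X/6-31G(d)//B3LYP-D3(BJ)/def2-SVP the barrier, counted from the complex of the two partners, rises by 5.7 kcal/mol; both barriers are in electronic energy in the gas phase.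

Where does the step lead? The path shows a -8.6 kcal/mol reaction energy at B3LYP-D3(BJ)/def2-SVP in the gas phase, in electronic energy, between the minima at the two ends of the path. The step carries a -8.0 kcal/mol reaction energy at ωB97M-V/def2-TZVP//B3LYP-D3(BJ)/def2-SVP in the gas phase, in electronic energy, between the minima at the two ends of the path. The blind forecast of -4.0 kcal/mol for the reaction energy in electronic energy between the minima at the two ends of the path at ωB97M-V/def2-TZVP//B3LYP-D3(BJ)/def2-SVP in the gas phase turned out 4.0 kcal/mol too high.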